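Bonds to make and break in `FC(F)(F)c1ccc(/[CH:4]=[CH:1]/[CH2:5][N:9]=[N+:6]=[N-:2])cc1>>FC(F)(F)c1ccc([C@@H:4]([N:2]=[N+:6]=[N-:9])[CH:1]=[CH2:5])cc1`: N2-C4 forms and N9-C5 breaks. As drawn, from left to right, this step is a [3,3]-sigmatropic shift of an allylic azide (Winstein rearrangement).

Reading the drawing: N9 is the azide nitrogen bonded to the methylene carbon C5, N6 is the central nitrogen and N2 the terminal one. C5 is joined to C1, and C1 is double-bonded to C4, which carries the aryl ring with the trifluoromethyl group para to it. In the product, N2 is bonded to C4, N9 is the terminal nitrogen and C4 is a stereocentre. C5-C1 rises to a double bond and C1-C4 drops to a single bond. The azide chain is drawn with two double bonds on each side of the arrow.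

Open questions for later me: which of N2-C4 and N9-C5 moves first along the path? What happens inside the azide chain and along the three carbons? Does charge shift on the atoms of the new bond?

Geometry comes first. The saddle point has N2-C4 at 2.13 Å and N9-C5 at 2.24 Å at the transition state. To place those distances, the path starts with N9-C5 at 1.48 Å at the reactant end of the path and ends with N2-C4 at 1.48 Å at the product end of the path.

Now for how far each bond has come. By bond order is meant the Wiberg bond order in the IAO basis, by charge the IAO charge, at B3LYP-D3(BJ)/def2-SVP. The saddle point shows N2-C4 with a bond order of 0.34 at the transition state and N9-C5 with a bond order of 0.28. In terms of progress, N2-C4 has made 37% of its change in bond order, and N9-C5 has made 71% of its change in bond order. Along the path N9-C5 changes before N2-C4. Along the path the bonds change in one stage, with a synchronicity of 0.68 at the transition state.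

Where does this point lie between the two ends? The two forming and breaking bonds have made 54% of their change in bond order on average at the transition state, and the saddle point is central.

Next, the atoms around the two reacting bonds. Along the three carbons the optimised structure has C5-C1 with a bond order of 1.56 at the transition state and C1-C4 with a bond order of 1.36. The azide chain has N2-N6 with a bond order of 1.87 and N6-N9 with a bond order of 1.94.

Then the charges on the atoms of the new bond. For N2 the path runs from a charge of -0.19 e on N2 at the reactant end of the path to a charge of -0.32 e on N2 at the transition state. For C4 it runs from a charge of -0.13 e on C4 at the reactant end of the path to a charge of -0.03 e on C4 at the transition state.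

Last questions: how high is the climb, and where does the step end? What follows is electronic energy at ωB97M-V/def2-TZVP on geometries from B3LYP-D3(BJ)/def2-SVP in the gas phase wherever nothing else is named, with each barrier counted from the minimum at the reactant end of the path. The calculation gives a barrier of 28.2 kcal/mol in electronic energy above the minimum at the reactant end of the path at ωB97M-V/def2-TZVP//B3LYP-D3(BJ)/def2-SVP in the gas phase. The step closes with a reaction energy of 2.3 kcal/mol in electronic energy between the minima at the two ends of the path at ωB97M-V/def2-TZVP//B3LYP-D3(BJ)/def2-SVP in the gas phase.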